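Which bonds have to be made and broken in `CC[C@@H]1[C@@H](C(=O)OC)[C@:1]2(C)[N:4]=[N:9][C@H:5]1[N:3]=[N:7]2>>CC[C@@H]1[C@@H](C(=O)OC)[C:1](C)=[N:4][N:9]=[CH:5]1.[N:3]#[N:7]`? Two bonds break, C1-N7 and N3-C5. Every other change lies in bonds that are already there. The step drawn here, read from left to right, is a retro-Diels-Alder loss of dinitrogen from the bicyclic adduct of an azine and an alkene.

What is the starting molecule? `CC[C@H]1[C@H:5]2[N:9]=[N:4][C@:1](C)([N:7]=[N:3]2)[C@@H]1C(=O)OC` is a bicycle with two bridgehead carbons, C1 and C5. Three bridges of two atoms each run between them: the nitrogen pair N4 and N9, the nitrogen pair N3 and N7, and a pair of saturated ring carbons. Each nitrogen pair is joined by a double bond. N4 and N7 are attached to C1, while N9 and N3 are attached to C5. Every ring of the bicycle has six members.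

What leaves, and what stays? N3 and N7 leave as `N#N`. All the other atoms stay in one molecule, `CC[C@H]1[CH:5]=[N:9][N:4]=[C:1](C)[C@@H]1C(=O)OC`, whose single ring has six members: C1, N4, N9, C5 and the two saturated carbons.

What becomes of the bonds left behind? C1-N4 rises to a double bond, and so does C5-N9. N9-N4 drops to a single bond. N7-N3 rises to a triple bond. The product therefore carries a chain of four ring atoms, C1, N4, N9 and C5, joined by a double, a single and a double bond. C1 has four neighbours in the reactant and three in the product, and the same count applies to C5.

What do the bridgeheads and their neighbours bear? C1 carries a methyl group and no hydrogen, whereas C5 carries one hydrogen. The saturated carbon next to C1 bears the methyl ester group, and the saturated carbon next to C5 bears an ethyl group. Each of these two carbons also has one hydrogen, and the two are joined to each other by a single bond. All of these groups reappear unchanged in the product. Both saturated carbons are stereocentres on each side of the reaction, while C1 and C5 are stereocentres in the reactant alone.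

How far have C1-N7 and N3-C5 come at the saddle point, on the path followed from there down to both ends, and where does this step stand among its like?

How far a bond has come means the share that it has made of its change in Wiberg bond order between the path's two ends; energies are electronic, at B3LYP-D3(BJ)/def2-SVP, in the gas phase, counted from the minimum at the reactant end of the path. 9.4 kcal/mol is the barrier, -35.5 kcal/mol the reaction energy. At the saddle point C1-N7 measures 1.83 Å (bond order 0.54) and N3-C5 measures 1.79 Å (bond order 0.59). The 376 steps of its class, computed alike, have a median of 39% for how far the two breaking bonds have come at the saddle point, and eight of ten lie between 36% and 42%; here it is 42% on the mean: this step lies at the upper edge of that span, within a point of its end. Of these steps the half with a reaction energy of -35.3 kcal/mol or under has its saddle points at a median of 38%, the other half at 39%: within a point of each other: in this class the two halves do not part; this step is of the more downhill half. Three classes computed alike, in the order of their median reaction energies, each with that median and with the median of how far the bonds have come at its saddle points: this step's own class, 376 steps: -35.3 kcal/mol, 39%; 66 steps of the kind a 1,3-dipolar cycloaddition of a nitrile sulfide to a carbonyl group: -23.5 kcal/mol, 32%; 117 steps of the kind a four-centre beta-elimination of a 2-substituted ethylsilane: -7.2 kcal/mol, 54%. In this step's class the bonds have come within 3 points of the class's median in eight of ten or more of the steps: so much to allow for on a next step of the class. At the more reliable ωB97M-V/def2-TZVP the median reaction energy for the 1,3-dipolar cycloaddition of a nitrile sulfide to a carbonyl group would be about -36 kcal/mol in place of -23.5 kcal/mol.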